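`CCC[C:3]([N-:1][N+:2]#[C:8]C)=[O:5]`

Straight from the drawing: a propyl chain sits on C3, the carbonyl carbon, and a methyl group sits on C8, the carbon at the end of the nitrile imine unit, in `CCC[C:3]([N-:1][N+:2]#[C:8]C)=[O:5]>>CCC[c:3]1[n:1][n:2][c:8](C)[o:5]1`. The step drawn here, read from left to right, is a ring closure of an N-acyl nitrile imine to a 1,3,4-oxadiazole. On the left stands one open-chain molecule: C3 carries O5 as its carbonyl oxygen and is singly bonded to N1, N1 holds the formal negative charge, N2 next to it holds the formal positive charge, and N2 is triple-bonded to C8. On the right stands a five-membered ring with one oxygen and two nitrogens and no formal charges. The one new bond is C8-O5, and no bond is gone outright. Written with localised ring double bonds, C3-O5 drops to a single bond, N1-C3 rises to a double bond, and C8-N2 drops from triple to double. All energies are electronic energies in the gas phase; the geometries come from B3LYP-D3(BJ)/def2-SVP and stay the same at both levels; a reaction energy is the difference between the reactant and the product, each at its lowest located minimum. For this step the calculation gives a reaction energy of -37.6 kcal/mol at M06-2X/def2-TZVP and of -41.1 kcal/mol at ωB97M-V/def2-TZVP; the shift is -3.5 kcal/mol. Among the 134 steps counted for this class, the median shift is -3.3 kcal/mol and eight of ten fall between -3.6 kcal/mol and -3.1 kcal/mol; this step is among those counted and lies inside that span. With a further step of this class in hand, take 3.3 kcal/mol off its reaction energy at M06-2X/def2-TZVP to estimate the one at ωB97M-V/def2-TZVP, give or take 0.3 kcal/mol, as far as that span reaches from the median; the margin is on the shift between the two levels alone, not on how accurate either level is. Applied to this step, the rule turns -37.6 kcal/mol into -40.9 kcal/mol (less 3.3 kcal/mol); the calculation at ωB97M-V/def2-TZVP has -41.1 kcal/mol; the difference, 0.2 kcal/mol, is inside the margin.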